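The groups at the reacting atoms can be read off `CC(=O)[C:4]#[N+:5][O-:9].C[C:8]#[C:1]C=O>>CC(=O)[c:4]1[n:5][o:9][c:8](C)[c:1]1C=O`: an acetyl group sits on C4, a methyl group on C8 and a formyl group on C1. As drawn, from left to right, this step is a 1,3-dipolar cycloaddition of a nitrile oxide to an alkyne. In `CC(=O)[C:4]#[N+:5][O-:9]`, C4 is triply bonded to N5, and N5, with a formal positive charge, is singly bonded to O9, with a formal negative charge. In `C[C:8]#[C:1]C=O`, C1 and C8 are the two ends of a carbon-carbon triple bond, and the molecule is an aldehyde. None of C1, C4 and C8 bears a hydrogen. Two new bonds form: C4-C1 joins carbon to carbon, and O9-C8 joins the oxygen to the other alkyne carbon. The triple bonds C4-N5 and C1-C8 each drop to a double bond, and the formal charges on N5 and O9 are gone. At the saddle point the reacting atoms C4, N5, O9, C8 and C1 form a ring of five atoms. The product `CC(=O)[c:4]1[n:5][o:9][c:8](C)[c:1]1C=O` is an isoxazole: N5 and O9 stand side by side in its five-membered ring, with C4 bonded to N5, C8 bonded to O9, and C1 between C4 and C8. Every structure stays as optimised in the gas phase; a solvent model changes the energy alone; all barriers rest on electronic energies from B3LYP-D3(BJ)/def2-SVP; the zero of every barrier is the separated molecules. For this step a barrier of 7.4 kcal/mol in the gas phase stands beside one of 8.4 kcal/mol in a conductor-like polarizable continuum model of toluene: a change of +1.0 kcal/mol. Taking the 285 counted steps of the class together, the median of the shifts is +1.1 kcal/mol, and +0.6 kcal/mol to +1.6 kcal/mol is the span of eight in ten; this step, itself counted, lies within that span. If a further step of this class is in question, to get the barrier in the conductor-like model of toluene, add 1.1 kcal/mol to the one in the gas phase, plus or minus 0.5 kcal/mol (so far does the span reach from its median); the margin speaks of the shift alone and leaves open whether the continuum model is right. Carried out on this step, the rule gives 7.4 kcal/mol plus 1.1 kcal/mol, that is 8.5 kcal/mol, while the conductor-like model of toluene gives 8.4 kcal/mol; the two lie 0.1 kcal/mol apart, inside the margin; had nothing been added, 1.0 kcal/mol would lie between the two.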